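Which bonds have to be made and broken, between which labelled atoms, in `FC(F)(F)c1ccc([C:2](=[O:6])[N-:4][N+:9]#[C:1]c2ccccc2)cc1>>FC(F)(F)c1ccc(-[c:2]2[o:6][c:1](-c3ccccc3)[n:9][n:4]2)cc1`?

The step drawn here, read from left to right, is a ring closure of an N-acyl nitrile imine to a 1,3,4-oxadiazole.

The one new bond is C1-O6: the carbonyl oxygen O6 forms a bond to C1, the carbon at the far end of the chain. No bond breaks outright, and the remaining changes are changes of multiplicity. C2-O6, a double bond in the reactant, drops to a single bond. N4-C2, a single bond in the reactant, rises to a double bond. C1-N9, a triple bond in the reactant, drops to a double bond when the product ring is written with alternating single and double bonds.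

The left side holds one molecule, and so does the right side. The reactant is an open chain that runs O6, C2, N4, N9, C1, with its two ends unbonded to each other. It is neutral overall and carries two formal charges: negative on N4 and positive on N9. The product is a five-membered ring of one oxygen, two nitrogens and two carbons, an oxadiazole with no formal charge on any atom. At the reacting atoms, C1 carries a phenyl ring. C2 carries a phenyl ring with a trifluoromethyl group para to the point of attachment.

Throughout this class one molecule becomes another; a reaction energy here is the product side's energy less the reactant side's, taken between the reactant and the product, each at its lowest located minimum; everything here is at B3LYP-D3(BJ)/def2-SVP in the gas phase, the geometries and harmonic frequencies too. This step's reaction energy is -31.4 kcal/mol in electronic energy and -29.9 kcal/mol with zero-point energy: a correction of +1.5 kcal/mol. The correction is a change in zero-point energy, the energy that every vibration keeps even at absolute zero: as many molecules leave as entered, and what changes is how stiff the vibrations are. Class aside, over 14,077 computed steps in which one molecule becomes another, none larger than 26 non-hydrogen atoms, the corrections centre on a median of 0.0 kcal/mol, with four in five between -0.9 kcal/mol and +1.8 kcal/mol; where no class is known, nothing is added to the electronic reaction energy; keep a margin of 1.8 kcal/mol. Counting this class alone, 134 steps give a median correction of +1.6 kcal/mol, four in five between +1.5 kcal/mol and +1.9 kcal/mol; this step lies at the lower end of that range. To estimate the reaction energy with zero-point energy of a further step of this class, add 1.6 kcal/mol to its electronic reaction energy and allow 0.3 kcal/mol (how far that range reaches from its median); both margins are on the correction between the two kinds of energy, neither on the level's own error. This step by the coarser rule: -31.4 kcal/mol unchanged, against -29.9 kcal/mol from the calculation, a gap of 1.5 kcal/mol, inside that rule's margin of 1.8 kcal/mol. Worked with the class's median, -31.4 kcal/mol plus 1.6 kcal/mol comes to -29.8 kcal/mol, 0.1 kcal/mol from the computed -29.9 kcal/mol, inside the class's margin of 0.3 kcal/mol; here the class's rule comes nearer. With the geometries unchanged, a better level, ωB97M-V/def2-TZVP, gives this step an electronic reaction energy of -39.7 kcal/mol.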